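Bonds to make, read off `Fc1c(F)c(F)c([C:8]#[N+:9][S-:2])c(F)c1F.C[C:5]#[C:6]C=O>>C[c:5]1[c:8](-c2c(F)c(F)c(F)c(F)c2F)[n:9][s:2][c:6]1C=O`: C8-C5 and S2-C6. None breaks outright, though C8-N9 and C5-C6, both triple bonds as drawn, each give up their triple character. The step drawn here, read from left to right, is a 1,3-dipolar cycloaddition of a nitrile sulfide to an alkyne.

Now the two molecules. The nitrile sulfide `Fc1c(F)c(F)c([C:8]#[N+:9][S-:2])c(F)c1F` holds a three-atom chain of C8, N9 and S2. C8 is triple-bonded to N9 and N9 is singly bonded to S2; as drawn, N9 carries the formal plus charge and S2 the formal minus charge. S2 is the end of the chain and bears nothing besides N9. C8 carries a pentafluorophenyl group, a benzene ring with fluorine on all five remaining positions, and that ring stays untouched throughout the step.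

The alkyne `C[C:5]#[C:6]C=O` is a chain of four carbons, with C5 and C6 as its triple-bonded pair. C5 bears a methyl group and C6 a formyl group, and neither alkyne carbon has a hydrogen. The two alkyne ends carry different substituents, which gives the alkyne two ways of meeting the ends of the three-atom chain. The step drawn here pairs C8 with C5 and S2 with C6, joining the carbon that bears the aryl group to the carbon that bears the methyl group.

The product `C[c:5]1[c:8](-c2c(F)c(F)c(F)c(F)c2F)[n:9][s:2][c:6]1C=O` is a five-membered isothiazole ring, running C5, C8, N9, S2, C6, closed by the new bonds C8-C5 and S2-C6. The methyl group stays on C5, the pentafluorophenyl group on C8 and the formyl group on C6, and the formal charges on N9 and S2 are gone.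

On geometries from B3LYP-D3(BJ)/def2-SVP throughout: electronic energies in the gas phase, with barriers from the separated molecules. This step's barrier reads 4.9 kcal/mol at B3LYP-D3(BJ)/def2-SVP and 9.0 kcal/mol at ωB97M-V/def2-TZVP, a move by +4.1 kcal/mol. Of its class 322 steps are computed alike: for them that move has a median of +3.9 kcal/mol, and eight of ten lie between +3.2 kcal/mol and +5.2 kcal/mol: this step lies inside that span. Add the class's median to a barrier at B3LYP-D3(BJ)/def2-SVP: in eight of ten or more of these steps the sum lay within 1.3 kcal/mol of the barrier at ωB97M-V/def2-TZVP; on a next step of the class allow for as much. On this step itself 4.9 kcal/mol with the median added gives 8.8 kcal/mol, 0.2 kcal/mol from the 9.0 kcal/mol at ωB97M-V/def2-TZVP: within that allowance; taken as it is, the barrier at B3LYP-D3(BJ)/def2-SVP misses that at ωB97M-V/def2-TZVP by 4.1 kcal/mol; this step is one of the 322 steps counted.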